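Which bonds change in the step below, and between which labelled atoms?

In `COC(=O)C1=CC(=O)[CH:3]=[CH:4]C1=O`, C3 and C4 are the two carbons of a six-membered ring joined by a double bond; each bears one hydrogen, and each has a ketone carbonyl carbon as its other ring neighbour. No group beyond hydrogen sits directly on C3 or C4. The carbonyl carbon on C4 is bonded to the ring carbon that carries the methyl ester group, which stands two ring bonds from C4 and three from C3. That ester-bearing carbon is joined by the second ring double bond to a ring carbon with one hydrogen, and this carbon is bonded to the carbonyl carbon on C3. The other molecule, `[N-:7]=[N+:6]=[O:2]`, is a chain of three atoms with O2 at one end, N7 at the other and N6 in the middle; it is drawn with two double bonds, a formal positive charge on N6 and a formal negative charge on N7.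

The step as drawn is `[N-:7]=[N+:6]=[O:2].COC(=O)C1=CC(=O)[CH:3]=[CH:4]C1=O>>COC(=O)C1=CC(=O)[C@@H:3]2[O:2][N:6]=[N:7][C@@H:4]2C1=O`.

As drawn, from left to right, this step is a 1,3-dipolar cycloaddition of nitrous oxide to an alkene.

Two bonds form: O2-C3 and N7-C4. The oxygen end of the chain goes to C3, and the nitrogen end goes to C4. C3-C4 drops to a single bond. O2-N6 drops to a single bond. N6 and N7 are drawn with a double bond on both sides of the arrow. The ester group, both ketone carbonyls and the second ring double bond are drawn the same on both sides.

New in `COC(=O)C1=CC(=O)[C@@H:3]2[O:2][N:6]=[N:7][C@@H:4]2C1=O` is the ring of C3, O2, N6, N7 and C4, fused to the six-membered ring along C3-C4. C3 now bears oxygen and hydrogen, C4 bears nitrogen and hydrogen, both are drawn as stereocentres, and N6 and N7 carry no formal charge.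

Both barriers count from the separated molecules, at B3LYP-D3(BJ)/def2-SVP in the gas phase, with geometries and harmonic frequencies of that level; in this class two molecules meet at the saddle point. The energy that vibrations keep at absolute zero, the zero-point energy, differs between starting point and saddle point: that difference is added. The barrier goes from 25.7 kcal/mol in electronic energy to 26.2 kcal/mol with zero-point energy: by +0.5 kcal/mol. In the 76 reactions counted for this class the median correction is +0.8 kcal/mol, four in five from +0.5 kcal/mol to +1.1 kcal/mol. Among these reactions a correction of +0.8 kcal/mol brought the electronic barrier to the one with zero-point energy, within a margin of 0.3 kcal/mol, in at least four cases in five. Here: 25.7 kcal/mol plus 0.8 kcal/mol makes 26.5 kcal/mol, against 26.2 kcal/mol computed: 0.3 kcal/mol apart, inside the margin.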